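Here is the reaction for you to read today: `[CH:8]#[N+:3][NH-:9].CC(=O)N(C)[C:2](C)=[CH2:5]>>CC(=O)N(C)[C@:2]1(C)[CH:8]=[N:3][NH:9][CH2:5]1`. What sits on the reacting atoms? On the left you have a chain of three atoms, C8, N3 and N9. C8 carries one hydrogen and a triple bond to N3. N3 bears the formal plus charge, and N9 bears the formal minus charge and one hydrogen. No other group stands on that chain. The second molecule has a carbon-carbon double bond between C2 and C5. C5 is a methylene end. C2 carries a methyl group and an amide nitrogen, and that nitrogen in turn carries a methyl group and an acetyl group.

Where do the two ends of the chain go? Read the product side: C8 is bonded to the substituted carbon C2, and N9 is bonded to the methylene end C5. Both of these are new bonds, so a five-membered ring closes, made of C2, C8, N3, N9 and C5. What becomes of the multiple bonds? C2-C5 drops to a single bond, and C8-N3 is drawn as a double bond in the product. And the formal charges? The plus on N3 and the minus on N9 are absent from the product, which is drawn neutral. Now look at C2 again: its four neighbours are C8, C5, the methyl group and the amide nitrogen, and the drawing gives it one defined configuration. C8 keeps its hydrogen, and so does N9. Both new bonds belong to the same step, and at the saddle point the reacting atoms form a ring of five atoms.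

Each number in a solvent rests on single points at the gas-phase geometries, in electronic energy at B3LYP-D3(BJ)/def2-SVP, and is set against the gas phase; the barrier is counted from the complex of the two partners; up to 0.5 kcal/mol counts as about the same. For this step the calculation finds a barrier of 15.6 kcal/mol in the gas phase. In the conductor-like model acetonitrile leaves the barrier unchanged to the tenth of a kcal/mol and toluene raises it by 0.1 kcal/mol: both count as about the same as in the gas phase. In SMD acetonitrile lowers the barrier by 0.2 kcal/mol and toluene lowers it by 0.1 kcal/mol: both count as about the same as in the gas phase. Which of the two continuum models is used, the conductor-like one or SMD, moves the barrier by no more than 0.5 kcal/mol for either solvent. The charges are IAO charges. The labelled atoms are the chain atoms C8, N3 and N9 and the double-bond carbons C2 and C5: C8-C2 and N9-C5 are the new bonds, the triple bond C8-N3 becomes a double bond as drawn, and C2-C5 drops to a single bond. At the transition state the labelled atoms bear 0.39 e less charge, signs aside, than at the reactant end of the path. Take 100 steps computed alike whose labelled atoms bear over 0.10 e less charge, signs aside, at the transition state: acetonitrile in the conductor-like model lowers the barrier in 31 of them, leaves it about the same in 36 and raises it in 33; this step is among the 36 with about the same barrier; in SMD acetonitrile leaves this step's barrier about the same.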